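`CC(=O)[C:9]#[N+:7][O-:3].CCS(=O)(=O)[C:4]#[N:2]`

The bonds change in a ring of five reacting atoms at the transition state: C9, N7 and O3 come from one molecule, C4 and N2 from the other, in `CC(=O)[C:9]#[N+:7][O-:3].CCS(=O)(=O)[C:4]#[N:2]>>CCS(=O)(=O)[c:4]1[o:3][n:7][c:9](C(C)=O)[n:2]1`. The step drawn here, read from left to right, is a 1,3-dipolar cycloaddition of a nitrile oxide to a nitrile. Two bonds form, C9-N2 and O3-C4, and each joins one molecule to the other.

A sceptic stops here, before any energy is quoted. This path crosses one saddle point, so what exactly is its height? Which kind of energy is meant, and what has been included beyond the bare electronic energy? And since two molecules meet here, from which starting point does the count run?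

Every figure needs its convention: the level is ωB97M-V/def2-TZVP//B3LYP-D3(BJ)/def2-SVP in the gas phase and the energies are given in electronic energy, unless something else is named; a barrier is counted from the separated molecules. With those terms fixed, the saddle point stands at a barrier of 9.2 kcal/mol in electronic energy above the separated molecules at ωB97M-V/def2-TZVP//B3LYP-D3(BJ)/def2-SVP in the gas phase.

Which figure appears once zero-point motion is included? The calculation has a barrier of 10.1 kcal/mol in electronic energy with zero-point energy above the separated molecules at ωB97M-V/def2-TZVP//B3LYP-D3(BJ)/def2-SVP in the gas phase. And with the thermal terms of the enthalpy? This step then shows a barrier of 9.6 kcal/mol in enthalpy above the separated molecules at ωB97M-V/def2-TZVP//B3LYP-D3(BJ)/def2-SVP in the gas phase.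

The free energy of activation is the difference in Gibbs energy between the transition state and its starting point, the quantity that enters a rate constant. For this step it comes out as a barrier of 23.1 kcal/mol in free energy (harmonic, 1 atm) above the separated molecules at ωB97M-V/def2-TZVP//B3LYP-D3(BJ)/def2-SVP in the gas phase. The shift has a figure of its own: going from electronic energy to free energy (harmonic, 1 atm) at B3LYP-D3(BJ)/def2-SVP in the gas phase raises the barrier, counted from the separated molecules, by 13.9 kcal/mol.

How much weight does the treatment of the low modes carry? The Grimme scheme brings a barrier of 23.9 kcal/mol in free energy (low modes after Grimme, 1 atm) above the separated molecules at ωB97M-V/def2-TZVP//B3LYP-D3(BJ)/def2-SVP in the gas phase. What of the standard state? A change of that state gives a barrier of 22.0 kcal/mol in free energy (low modes after Grimme, 1 M) above the separated molecules at ωB97M-V/def2-TZVP//B3LYP-D3(BJ)/def2-SVP in the gas phase. The harmonic treatment in the same state gives a barrier of 21.2 kcal/mol in free energy (harmonic, 1 M) above the separated molecules at ωB97M-V/def2-TZVP//B3LYP-D3(BJ)/def2-SVP in the gas phase.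

All of these count from the separated molecules. Yet the two partners also form a complex at the reactant end of the path, and that minimum is a zero of its own. This zero brings a barrier of 17.1 kcal/mol in electronic energy above the complex of the two partners at ωB97M-V/def2-TZVP//B3LYP-D3(BJ)/def2-SVP in the gas phase. In free energy the same zero brings a barrier of 20.5 kcal/mol in free energy (harmonic, 1 M) above the complex of the two partners at ωB97M-V/def2-TZVP//B3LYP-D3(BJ)/def2-SVP in the gas phase.

How far apart do the two zeros lie? Counted from the complex of the two partners the barrier in electronic energy at B3LYP-D3(BJ)/def2-SVP in the gas phase is 9.6 kcal/mol higher than counted from the separated molecules. Keep basis-set superposition in mind: with a double-zeta basis, partners that sit close use each other's basis functions, so the complex and the saddle point both come out a few kcal/mol too low relative to the separated molecules.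

Where does the step lead? It ends in `CCS(=O)(=O)c1nc(C(C)=O)no1`, with the ring closed. The path shows a reaction energy of -45.2 kcal/mol in electronic energy between the minima at the two ends of the path at B3LYP-D3(BJ)/def2-SVP in the gas phase. The step has a reaction energy of -51.3 kcal/mol in electronic energy between the minima at the two ends of the path at ωB97M-V/def2-TZVP//B3LYP-D3(BJ)/def2-SVP in the gas phase.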